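`C[C:9](=[O:3])[C@@H:5](c1ccco1)[SiH:4](C)C`

The case turns on the bonds Si4-O3 and Si4-C5, one to be made and one to be broken, in the reaction as drawn: `C[C:9](=[O:3])[C@@H:5](c1ccco1)[SiH:4](C)C>>C/[C:9]([O:3][SiH:4](C)C)=[CH:5]\c1ccco1`. The step drawn here, read from left to right, is a 1,3-shift of a silyl group from carbon to oxygen.

The reactant `C[C:9](=[O:3])[C@@H:5](c1ccco1)[SiH:4](C)C` is a ketone. Its carbonyl carbon C9 carries a methyl group, a double bond to O3 and a single bond to C5. C5 is a tetrahedral carbon with four different substituents: C9, one hydrogen, a furan ring and Si4. The drawn structure specifies its configuration. The furan ring has five ring atoms, four carbons and one oxygen, and it is attached through a ring carbon next to the ring oxygen. Si4 carries two methyl groups and one hydrogen beside its bond to C5. O3 is a terminal oxygen, bonded to C9 alone. The four reacting atoms form an open chain as drawn: Si4 is bonded to C5, C5 to C9 and C9 to O3.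

Four bonds change along that chain and its new link. Si4-C5 breaks and Si4-O3 forms. C5-C9 rises to a double bond, and C9-O3 drops to a single bond. The methyl groups, the hydrogen on Si4, the hydrogen on C5 and the furan ring all keep their bonds as drawn.

The product `C/[C:9](=[CH:5]\c1ccco1)[O:3][SiH:4](C)C` is an isomer of the reactant, a silyl enol ether. O3 now bridges C9 and Si4, and C5 bears the hydrogen and the furan ring, with a double bond to C9 and no bond to silicon.

Both barriers count from the reactant at its lowest located minimum, at B3LYP-D3(BJ)/def2-SVP in the gas phase, with geometries and harmonic frequencies of that level; in this class one molecule passes through the saddle point. Zero-point energy is what a molecule's vibrations keep at absolute zero; a barrier takes in its change from starting point to saddle point. The barrier goes from 29.3 kcal/mol in electronic energy to 28.3 kcal/mol with zero-point energy: by -1.0 kcal/mol. Four in five of 135 counted reactions of the class show a correction from -1.2 kcal/mol to -0.8 kcal/mol, median -1.0 kcal/mol. What to try on a further reaction of the class: take off 1.0 kcal/mol, allow a margin of 0.2 kcal/mol; at least four cases in five stayed inside that. Here: 28.3 kcal/mol with the median correction, 28.3 kcal/mol by the calculation: 0.0 kcal/mol apart, inside the margin.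

How often such an estimate holds was counted on some computed cases of the class; for further cases it may hold less often.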